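Look at the step as drawn, `COC[C:1]1=[CH:5][S:2][C:4](C)(C)[CH:9]=[CH:3]1>>COC/[C:1]([CH:5]=[S:2])=[CH:3]/[CH:9]=[C:4](C)C`, and begin with the groups: two methyl groups sit on C4, the ring carbon bonded to S2, and a methoxymethyl group sits on C1.

The step drawn here, read from left to right, is a six-electron ring opening of a 2H-thiopyran, in which the bond from sulfur to the saturated ring carbon breaks, to an open-chain thiocarbonyl compound with a cis middle double bond.

What is the molecule on the left? You have a ring of six atoms, five carbons and one sulfur. Its double bonds are C1-C5 and C9-C3, so S2 is held in the ring by single bonds to C5 and C4. And the molecule on the right? You now have an open chain, with S2 at one end as the sulfur of a thiocarbonyl group on C5, and C4 at the other end as an alkene carbon.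

Which bond is gone? S2-C4 breaks, and the ring opens there. Which bonds are new? On the product side, no pair of atoms is joined that was apart on the reactant side. What you find instead are double bonds in new places: S2-C5 rises to a double bond, C4-C9 rises to a double bond, and C3-C1 rises to a double bond. C9-C3 drops to a single bond, and C1-C5 drops to a single bond. Where is the middle double bond of the chain? It is C3-C1.

A single level serves throughout, B3LYP-D3(BJ)/def2-SVP in the gas phase, for geometries and harmonic frequencies too; each reaction energy is the difference between the reactant and the product, each at its lowest located minimum: what the product side has, less what the reactant side has; throughout this class one molecule becomes another; free energies are for ideal gases at 298.15 K, each species at 1 atm. This step's reaction energy is 10.6 kcal/mol in electronic energy and 7.8 kcal/mol in free energy: a correction of -2.8 kcal/mol. Whatever the class, over 14,077 computed steps in which one molecule becomes another, the largest with 26 non-hydrogen atoms, the corrections have their median at 0.0 kcal/mol; -1.7 kcal/mol to +2.8 kcal/mol holds four in five; where no class is known, nothing is added to the electronic reaction energy; keep a margin of 2.8 kcal/mol. Within the class, over 290 counted steps, the correction has its median at -2.8 kcal/mol; -3.5 kcal/mol to -2.0 kcal/mol holds four of five; this step lies inside that range. Knowing the class sharpens the estimate: take 2.8 kcal/mol off the electronic reaction energy of a further step to reach the one in free energy, margin 0.8 kcal/mol, as far as that range reaches from the median; both margins are on the correction between the two kinds of energy, neither on the level's own error. Here the rule by the count of molecules leaves 10.6 kcal/mol as it stands, and the calculation gives 7.8 kcal/mol: a gap of 2.8 kcal/mol, inside that rule's margin of 2.8 kcal/mol. With the class's median, 10.6 kcal/mol less 2.8 kcal/mol, the estimate for this step, 7.8 kcal/mol, meets the computed value to the tenth; on this step the class's rule is the closer of the two. This step's electronic reaction energy is better taken from ωB97M-V/def2-TZVP, which on the same geometries gives +17.8 kcal/mol.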